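The azide `N#CC[N:1]=[N+:4]=[N-:7]` has two unlike ends: N1 bears the cyanomethyl group, N7 stands unsubstituted at the end of the chain, and N4 lies between them. The alkene `[CH2:2]=[CH:6]OC` is unsymmetrical as well: C6 carries the methoxy group and C2 is a methylene end. Each end of the azide must bond to one alkene carbon, so the product in each case holds a five-membered ring. The two ends can meet the two carbons in two ways. One orientation, `N#CC[N:1]=[N+:4]=[N-:7].CO[CH:6]=[CH2:2]>>CO[C@@H:6]1[N:1](CC#N)[N:4]=[N:7][CH2:2]1`, forms N1-C6 and N7-C2: the substituted carbon goes to the substituted nitrogen, and the ring `CO[C@H]1CN=NN1CC#N` has the methoxy-bearing carbon beside the nitrogen that holds the cyanomethyl group. The other orientation, `N#CC[N:1]=[N+:4]=[N-:7].CO[CH:6]=[CH2:2]>>CO[C@@H:6]1[N:7]=[N:4][N:1](CC#N)[CH2:2]1`, forms N1-C2 and N7-C6: the substituted carbon goes to the terminal nitrogen, and in the ring `CO[C@H:6]1[CH2:2][N:1](CC#N)[N:4]=[N:7]1` the methylene end stands beside the cyanomethyl-bearing nitrogen. In both rings N1-N4 drops to a single bond, and C6-C2 drops to a single bond.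

The forecaster reasoned that the methoxy group would make the alkene the donor partner. It thought that the azide would act as the acceptor, its cyano group pulling electron density. The forecaster expected nucleophilic character on C2. It reasoned that the oxygen lone pair would stabilise partial positive character on C6. N7 was thought to be the site that would accept attack most readily. The forecaster reasoned that N1 would end up bonded to the carbon that had become electrophilic. It thought that C2 on N1 and C6 on N7 would be a mismatch of polarities. The forecaster expected that the substituted carbon at substituted nitrogen path would have the lower barrier. It also guessed the size of the gap.

Unless something else is named, an energy here is an electronic energy at ωB97M-V/def2-TZVP on geometries from B3LYP-D3(BJ)/def2-SVP in the gas phase, and a barrier is counted from the separated molecules. The blind forecast that the substituted carbon at substituted nitrogen path would have the lower barrier holds: the barrier in electronic energy above the separated molecules at ωB97M-V/def2-TZVP//B3LYP-D3(BJ)/def2-SVP in the gas phase on the substituted carbon at terminal nitrogen path, 22.4 kcal/mol, is higher than that on the substituted carbon at substituted nitrogen path, 17.4 kcal/mol. On the size of the gap, the blind forecast of 2.5 kcal/mol for the gap by which the substituted carbon at substituted nitrogen path would lie below the other, both barriers taken in electronic energy above the separated molecules at ωB97M-V/def2-TZVP//B3LYP-D3(BJ)/def2-SVP in the gas phase, came out 2.5 kcal/mol too small. In the calculation, the substituted carbon at substituted nitrogen path is favoured over the substituted carbon at terminal nitrogen path, of the paths computed, and the barrier in electronic energy above the separated molecules at ωB97M-V/def2-TZVP//B3LYP-D3(BJ)/def2-SVP in the gas phase of the substituted carbon at substituted nitrogen path lies 5.0 kcal/mol below that of the substituted carbon at terminal nitrogen path.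

The next question concerns the two forming bonds at each saddle point. Bond orders are Wiberg bond orders in the IAO basis, at B3LYP-D3(BJ)/def2-SVP. The optimised structure has N1-C6 at 2.28 Å and N7-C2 at 2.07 Å at the transition state of the substituted carbon at substituted nitrogen path, and at the transition state of the substituted carbon at substituted nitrogen path, N7-C2 is further along than N1-C6. Turning to the other orientation, the computed structure has N1-C2 at 2.13 Å and N7-C6 at 2.22 Å at the transition state of the substituted carbon at terminal nitrogen path. At the transition state of the substituted carbon at terminal nitrogen path, N1-C2 and N7-C6 are about equally far along. As for the balance between the two forming bonds, the synchronicity at the transition state of the substituted carbon at terminal nitrogen path, 0.97, is larger than that at the transition state of the substituted carbon at substituted nitrogen path, 0.76. On how far the pair has come in each case, the mean share of their change in bond order that the two forming bonds have made at the transition state of the substituted carbon at terminal nitrogen path, 34%, and that at the transition state of the substituted carbon at substituted nitrogen path, 33%, are about the same. For the position along the path, the transition state is early in both paths.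

Now the two rings formed. The reaction energy in electronic energy between the separate, relaxed molecules of the two sides at ωB97M-V/def2-TZVP//B3LYP-D3(BJ)/def2-SVP in the gas phase on the substituted carbon at terminal nitrogen path, -31.4 kcal/mol, is higher than that on the substituted carbon at substituted nitrogen path, -32.9 kcal/mol. One comparison of barriers remains. The barrier in electronic energy above the separated molecules at B3LYP-D3(BJ)/def2-SVP in the gas phase on the substituted carbon at terminal nitrogen path, 15.9 kcal/mol, is higher than that on the substituted carbon at substituted nitrogen path, 10.4 kcal/mol.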